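Two bonds have to be made in `C1CC12[CH:6]=[CH:1][CH:9]=[CH:4]2.c1cc(C[CH:2]=[O:7])co1>>c1cc(C[C@H:2]2[C@@H:6]3C4(CC4)[C@@H:4]([CH:9]=[CH:1]3)[O:7]2)co1`: C6-C2 and C4-O7. What has to give way is drawn just as plainly. C2-O7 drops to a single bond, C6-C1 and C9-C4 each drop to a single bond, and C1-C9 rises to a double bond.

As drawn, from left to right, this step is a hetero-Diels-Alder reaction of a diene with a heterodienophile.

Before any energy is taken on trust, one has to ask which structures it belongs to. The saddle point and the minima on both sides were optimised at B3LYP-D3(BJ)/def2-SVP, and every other level named here is a single point on those geometries. At that saddle point the reacting atoms form a ring of six atoms, and the transition state is endo. Three things are open. How high is the barrier? Does the step release energy at all? And how far does each answer depend on the level?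

The level is B3LYP-D3(BJ)/def2-SVP in the gas phase, the energies are given in electronic energy and a barrier is counted from the separated molecules, unless something else is named. For the height of the pass, the calculation gives a 17.9 kcal/mol barrier above the separated molecules, in electronic energy at B3LYP-D3(BJ)/def2-SVP in the gas phase. The energy of the step itself is a separate question, and here the computed value is a reaction energy that comes to -6.4 kcal/mol between the separate, relaxed molecules of the two sides, in electronic energy at B3LYP-D3(BJ)/def2-SVP in the gas phase.

Both answers belong to one level, and a sceptic asks what each is worth once that level is exchanged. What does a change of basis set alone do? That single point yields a 16.9 kcal/mol barrier above the separated molecules, in electronic energy at B3LYP-D3(BJ)/6-31G(d)//B3LYP-D3(BJ)/def2-SVP in the gas phase. For the two sides it yields a reaction energy that comes to -6.7 kcal/mol between the separate, relaxed molecules of the two sides, in electronic energy at B3LYP-D3(BJ)/6-31G(d)//B3LYP-D3(BJ)/def2-SVP in the gas phase. With B3LYP-D3(BJ)/def2-SVP as the reference, B3LYP-D3(BJ)/6-31G(d)//B3LYP-D3(BJ)/def2-SVP moves the barrier, counted from the separated molecules, by no more than 1.0 kcal/mol, in electronic energy in the gas phase: the two values count as about the same.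

Now the basis set of the geometry's own level returns and the functional is exchanged. What stands at the saddle point then? Here the computed result is a 14.5 kcal/mol barrier above the separated molecules, in electronic energy at PBE0-D3(BJ)/def2-SVP//B3LYP-D3(BJ)/def2-SVP in the gas phase. The step itself comes out with a reaction energy that comes to -15.1 kcal/mol between the separate, relaxed molecules of the two sides, in electronic energy at PBE0-D3(BJ)/def2-SVP//B3LYP-D3(BJ)/def2-SVP in the gas phase. With B3LYP-D3(BJ)/def2-SVP as the reference, PBE0-D3(BJ)/def2-SVP//B3LYP-D3(BJ)/def2-SVP gives a barrier, counted from the separated molecules, that is 3.4 kcal/mol lower, in electronic energy in the gas phase.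

A third functional, on that same basis set, puts both questions again. Its single point assigns the step a 19.5 kcal/mol barrier above the separated molecules, in electronic energy at ωB97X-D/def2-SVP//B3LYP-D3(BJ)/def2-SVP in the gas phase. Between the two sides it finds a reaction energy that comes to -12.1 kcal/mol between the separate, relaxed molecules of the two sides, in electronic energy at ωB97X-D/def2-SVP//B3LYP-D3(BJ)/def2-SVP in the gas phase. With B3LYP-D3(BJ)/def2-SVP as the reference, ωB97X-D/def2-SVP//B3LYP-D3(BJ)/def2-SVP gives a barrier, counted from the separated molecules, that is 1.6 kcal/mol higher, in electronic energy in the gas phase.

One check is left: what does that third functional give on another basis set? The barrier there is a 23.3 kcal/mol barrier above the separated molecules, in electronic energy at ωB97X-D/def2-TZVP//B3LYP-D3(BJ)/def2-SVP in the gas phase. The two sides are separated by a reaction energy that comes to -6.0 kcal/mol between the separate, relaxed molecules of the two sides, in electronic energy at ωB97X-D/def2-TZVP//B3LYP-D3(BJ)/def2-SVP in the gas phase. With B3LYP-D3(BJ)/def2-SVP as the reference, ωB97X-D/def2-TZVP//B3LYP-D3(BJ)/def2-SVP gives a barrier, counted from the separated molecules, that is 5.4 kcal/mol higher, in electronic energy in the gas phase.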